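`C[N:1]([SiH3:9])[CH:2]=[O:4]>>C/[N:1]=[CH:2]/[O:4][SiH3:9]`

`CC(C)(C)[C:2]([N:1](C)[SiH3:9])=[O:4]>>CC(C)(C)/[C:2](=[N:1]\C)[O:4][SiH3:9]`

Read from left to right, both reactions drawn here are of one class: each is a 1,3-shift of a silyl group from nitrogen to oxygen.

One group is all that differs between the two structures: C2 carries a hydrogen in the hydrogen member and a tert-butyl group in the tert-butyl member. Each reactant is an amide. N1 bears a methyl group and the silyl group, whose silicon is Si9, and C2 is the carbonyl carbon, double-bonded to O4. In both members, Si9-O4 forms and Si9-N1 breaks. N1-C2 rises to a double bond and C2-O4 drops to a single bond. Note for later: the changed group sits right on C2. C2 forms no bond to Si9 and breaks none; it is bonded directly to N1 and O4, the two atoms at the ends of the shift. Each product is a silyl imidate, with the methyl group on N1 and the changed group on C2.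

For either member a barrier is the height above the reactant at its lowest located minimum; the barriers are given at B3LYP-D3(BJ)/def2-SVP, in the gas phase, all of them; gaps of 1.0 kcal/mol or less are left uncalled; no structure is optimised anew for the other kind of energy: geometries and harmonic frequencies are those of B3LYP-D3(BJ)/def2-SVP; for the free energies every molecule counts as an ideal gas at 1 atm and 298.15 K.

The barriers in electronic energy are 16.5 kcal/mol for the hydrogen member and 11.0 kcal/mol for the tert-butyl member; the tert-butyl member's is the lower by 5.5 kcal/mol.

In free energy the calculation gives 16.6 kcal/mol for the hydrogen member and 10.7 kcal/mol for the tert-butyl member; between the two lies a gap of 5.9 kcal/mol, the tert-butyl member being the lower.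

The change from electronic energy to free energy moves the hydrogen member's barrier by +0.1 kcal/mol and the tert-butyl member's by -0.3 kcal/mol: the gap (the tert-butyl member's barrier less the hydrogen member's) goes from -5.5 kcal/mol to -5.9 kcal/mol and so moves by 0.4 kcal/mol.

Across 236 counted pairs of 163 reactions in this class, 0.6 kcal/mol is the median size of a barrier's move and 0.5 kcal/mol that of a gap's; eight of ten gaps move by 1.2 kcal/mol or less; taken over the 158 pairs whose gap is called in electronic energy: the same order in free energy in 127, the other order in 2, too close to call in 29; this pair is one of those counted.

With a further pair of the class in view, the gap in electronic energy stands for the gap in free energy, give or take 1.2 kcal/mol in eight cases of ten; against a gap's 0.5 kcal/mol, a barrier's own median move is 0.6 kcal/mol: more, but not twice as much; these numbers leave aside how near the harmonic treatment comes to the truth.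

Worked on this pair: a move of 0.4 kcal/mol, within the allowance of 1.2 kcal/mol; and the order stands: the lower barrier is the tert-butyl member's in electronic energy and in free energy.

How often such an estimate holds was counted on some computed cases of the class; for further cases it may hold less often.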